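The bonds to be made and broken are named by the atom labels of `C/[N:4]=[CH:7]/[C:5](C(=O)C(F)(F)F)=[N+:2]=[N-:9]>>C[n:4]1[cH:7][c:5](C(=O)C(F)(F)F)[n:2][n:9]1`. The step drawn here, read from left to right, is a ring closure of an alpha-diazoimine to a 1,2,3-triazole. One bond is new on the product side, N4-N9, and it closes the ring by joining the end nitrogen of the diazo group to the imine nitrogen. No link between two atoms is gone from the drawing. The reactant is an open chain: a methyl group sits on N4, a double bond joins N4 to C7, and C7 carries one hydrogen. A single bond joins C7 to C5, the diazo carbon, which bears the trifluoroacetyl group. From C5 the chain runs on to N2, with its formal positive charge, and ends at N9, with its formal negative charge. The product is a neutral triazole, a five-membered ring of three nitrogens and two carbons. In its drawing with alternating bonds, N4-C7 and C5-N2 each drop to a single bond and C7-C5 gains double-bond character. N2 and N9 carry no substituent in the product, and N9 now has N2 and N4 as its neighbours. The comparison is of electronic energies in the gas phase; a reaction energy is the difference between the reactant and the product, each at its lowest located minimum; one set of geometries, optimised at B3LYP-D3(BJ)/def2-SVP, serves both levels. From M06-2X/def2-TZVP to ωB97M-V/def2-TZVP this step's reaction energy goes from -19.1 kcal/mol to -21.6 kcal/mol, a shift of -2.5 kcal/mol. Among the 92 steps counted for this class, shifts run from -2.9 kcal/mol to -1.8 kcal/mol in eight cases of ten, with a median of -2.4 kcal/mol; among those counted, this step lies inside that span. As to a further step of the class, the class's rule gives its reaction energy at ωB97M-V/def2-TZVP as the one at M06-2X/def2-TZVP less 2.4 kcal/mol, allowing 0.6 kcal/mol, that span's farthest reach from its median; such a margin covers the move from one level to the other and says nothing of the error left at the second. This step by the rule: -19.1 kcal/mol less 2.4 kcal/mol comes to -21.5 kcal/mol; the value computed at ωB97M-V/def2-TZVP is -21.6 kcal/mol, a gap of 0.1 kcal/mol, inside the margin.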